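I start from the groups on the reacting atoms in `C[c:9]1[cH:8][cH:4]c(=O)o[cH:6]1.COB(OC)[C:2]#[CH:3]>>COB(OC)[C:2]1=[CH:3][C@H:6]2OC(=O)[C@@H:4]1[CH:8]=[C:9]2C`. The left-hand molecule is a six-membered ring with one ring oxygen and one carbonyl carbon. C4 sits next to the carbonyl carbon. C6 sits next to the ring oxygen. C9 bears the methyl group and is bonded to both C6 and C8. C8 carries only a hydrogen. In the other molecule, C2 carries a boron atom with two methoxy groups, and C3 carries a hydrogen.

As drawn, from left to right, this step is a Diels-Alder reaction of a 2-pyrone with an alkyne.

I read the bonds off the drawing. Two bonds form: C4-C2 and C6-C3. So the carbon with boron on it ends up bonded to the ring carbon beside the carbonyl. The carbon with the hydrogen ends up bonded to the ring carbon beside the ring oxygen. C4-C8 drops to a single bond. C9-C6 drops to a single bond too. C8-C9 rises to a double bond. C2-C3 is triple on the left and double on the right.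

Now the energy questions. The saddle point and the minima on both sides were optimised at B3LYP-D3(BJ)/def2-SVP. Every other level is a single point on those geometries. How high is the barrier at each level? What does the reaction energy come to? How far does each barrier stand from the one at the level of the geometry?

Energies are given in electronic energy at B3LYP-D3(BJ)/def2-SVP in the gas phase, unless something else is named, and a barrier is counted from the separated molecules. I begin at the level of the geometry, where the calculation gives a barrier of 13.5 kcal/mol in electronic energy above the separated molecules at B3LYP-D3(BJ)/def2-SVP in the gas phase. Now I change the level, one at a time. I take the two levels with the same basis set as a pair. The first of the pair yields a barrier of 22.8 kcal/mol in electronic energy above the separated molecules at B3LYP/6-31G(d)//B3LYP-D3(BJ)/def2-SVP in the gas phase. Its partner yields a barrier of 16.3 kcal/mol in electronic energy above the separated molecules at M06-2X/6-31G(d)//B3LYP-D3(BJ)/def2-SVP in the gas phase. One level remains, and there the saddle point has a barrier of 11.1 kcal/mol in electronic energy above the separated molecules at PBE0-D3(BJ)/def2-SVP//B3LYP-D3(BJ)/def2-SVP in the gas phase.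

Now the product end of the step. I keep the same order of levels. The starting point is a reaction energy of -34.6 kcal/mol in electronic energy between the separate, relaxed molecules of the two sides at B3LYP-D3(BJ)/def2-SVP in the gas phase. The next entry is a reaction energy of -25.7 kcal/mol in electronic energy between the separate, relaxed molecules of the two sides at B3LYP/6-31G(d)//B3LYP-D3(BJ)/def2-SVP in the gas phase. Then comes a reaction energy of -38.1 kcal/mol in electronic energy between the separate, relaxed molecules of the two sides at M06-2X/6-31G(d)//B3LYP-D3(BJ)/def2-SVP in the gas phase. The last entry is a reaction energy of -45.2 kcal/mol in electronic energy between the separate, relaxed molecules of the two sides at PBE0-D3(BJ)/def2-SVP//B3LYP-D3(BJ)/def2-SVP in the gas phase.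

Back to the barrier, and to the distance of each level from the level of the geometry. I go through the levels once more in that order. In electronic energy in the gas phase, the change from B3LYP-D3(BJ)/def2-SVP to B3LYP/6-31G(d)//B3LYP-D3(BJ)/def2-SVP raises the barrier, counted from the separated molecules, by 9.3 kcal/mol. Next, in electronic energy in the gas phase, the change from B3LYP-D3(BJ)/def2-SVP to M06-2X/6-31G(d)//B3LYP-D3(BJ)/def2-SVP raises the barrier, counted from the separated molecules, by 2.8 kcal/mol. Then, in electronic energy in the gas phase, the change from B3LYP-D3(BJ)/def2-SVP to PBE0-D3(BJ)/def2-SVP//B3LYP-D3(BJ)/def2-SVP lowers the barrier, counted from the separated molecules, by 2.4 kcal/mol.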